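Begin with the methoxymethyl member as drawn, `COC[C@]1(C(=O)OC)C[C@:9]2(C)[N:1]=[N:7][C@H:4]1[N:8]=[N:5]2`. C9 bears a methyl group and C4 bears a hydrogen. Neither reacting carbon carries the group that varies. The ring carbon joined directly to C4 bears an ester group and the methoxymethyl group, and a methylene links that same carbon to C9. The ethyl member, `CC[C@@]1(C(=O)OC)C[C@@:9]2(C)[N:1]=[N:7][C@@H:4]1[N:8]=[N:5]2`, has the ethyl group at this position and is otherwise the same molecule. The change therefore sits next to a reacting atom. The methoxymethyl group has an ether oxygen in its chain, and the ethyl group has carbon atoms alone.

What does the step do to these atoms? The reaction as drawn is `COC[C@]1(C(=O)OC)C[C@:9]2(C)[N:1]=[N:7][C@H:4]1[N:8]=[N:5]2>>COC[C@]1(C(=O)OC)C[C:9](C)=[N:1][N:7]=[CH:4]1.[N:8]#[N:5]`. C9-N5 and N8-C4 break, and N5 and N8 leave as dinitrogen, with N5-N8 rising to a triple bond. In the ring that remains, C9-N1 rises to a double bond, C4-N7 rises to a double bond, and N7-N1 drops to a single bond. The ethyl member undergoes the same change of bonds.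

What should the ether oxygen do to the barrier? The forecaster reasoned that the oxygen would be weakly withdrawing through the bonds. It thought that this pull would slightly destabilise the partly electron-deficient C4 as N8 departs. The forecaster expected the two barriers to be nearly identical, with the ethyl member marginally lower.

Unless something else is named, an energy here is an electronic energy at ωB97M-V/def2-TZVP on geometries from B3LYP-D3(BJ)/def2-SVP in the gas phase, and a barrier is counted from the reactant at its lowest located minimum. The blind forecast that the two barriers would come out about the same does not hold: the barrier in electronic energy above the reactant at its lowest located minimum at ωB97M-V/def2-TZVP//B3LYP-D3(BJ)/def2-SVP in the gas phase for the methoxymethyl member, 13.5 kcal/mol, is higher than that for the ethyl member, 12.2 kcal/mol. On the width of the gap, the blind forecast of 0.4 kcal/mol for the gap between the two barriers in electronic energy above the reactant at its lowest located minimum at ωB97M-V/def2-TZVP//B3LYP-D3(BJ)/def2-SVP in the gas phase came out 0.9 kcal/mol too small.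

Where does each member stand relative to the other? Stated from one member to the other, the barrier in electronic energy above the reactant at its lowest located minimum at ωB97M-V/def2-TZVP//B3LYP-D3(BJ)/def2-SVP in the gas phase of the methoxymethyl member lies 1.3 kcal/mol above that of the ethyl member.

What do the two transition states look like? Charges are IAO charges and bond orders are Wiberg bond orders in the IAO basis, at B3LYP-D3(BJ)/def2-SVP. The varied group stands next to C4. The bond to ask about next is N8-C4, and its partner at the other end of the departing dinitrogen is C9-N5. C9-N5 and N8-C4 are about equally far along at the transition state of the methoxymethyl member. At the transition state of the ethyl member, C9-N5 and N8-C4 are about equally far along.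

Where along the path do these saddle points stand? The transition state is central in both members.

What of the remaining measures at the reacting atoms? Side by side, the two members are about the same in the mean share of their change in bond order that the two breaking bonds have made, the charge on C9, the charge on N5, the charge on N8, the charge on C4 and the synchronicity, all at the transition state.

Where does the step end? Each member ends as dinitrogen and a ring holding C9-N1 and C4-N7 as double bonds. The reaction energy in electronic energy between the separate, relaxed molecules of the two sides at ωB97M-V/def2-TZVP//B3LYP-D3(BJ)/def2-SVP in the gas phase for the ethyl member, -36.4 kcal/mol, and that for the methoxymethyl member, -36.4 kcal/mol, are about the same.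

How far does the comparison hang on the method? The barrier in electronic energy above the reactant at its lowest located minimum at B3LYP-D3(BJ)/def2-SVP in the gas phase for the ethyl member, 9.4 kcal/mol, and that for the methoxymethyl member, 10.1 kcal/mol, are about the same.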